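`C[C:7](=[CH:8]/N)/[C:4](N)=[C:5](/C)O`

I start with the ring of four atoms in which the bonds change at the saddle point: C5, C4, C7 and C8. Let me place them in the open chain `C[C:7](=[CH:8]/N)/[C:4](N)=[C:5](/C)O`. C8 is the chain end that carries one hydrogen and an amino group. It is double-bonded to C7, which holds a methyl group. C7 is joined by a single bond to C4, which holds the second amino group. C4 is double-bonded to C5, and C5 carries a methyl group and a hydroxyl group. That is a chain of four carbons with two double bonds and a single bond between them.

Now the product, `C[C:7]1=[C:4](N)[C:5](C)(O)[CH:8]1N`. Here C5 and C8 are joined. I commit to that: C5-C8 forms, and a four-membered carbon ring closes. What happens to the other three bonds? I read them off the drawing. C4-C5 drops to a single bond. C7-C8 drops to a single bond. C4-C7 rises to a double bond. C5 keeps its methyl and hydroxyl groups and now has four single bonds. C8 keeps its hydrogen and its amino group. One bond forms, nothing breaks, three bonds change their order. The whole step is `C[C:7](=[CH:8]/N)/[C:4](N)=[C:5](/C)O>>C[C:7]1=[C:4](N)[C:5](C)(O)[CH:8]1N`.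

The saddle point and the two minima beside it were optimised at B3LYP-D3(BJ)/def2-SVP in the gas phase. Every other level here is a single point on those structures.

My questions are plain. How high is the barrier for closing this ring? What does each of the other levels give for it? What does each give for the reaction energy? By how much does each barrier differ from the one at the level of the geometries?

Before any energy I fix the convention: energies are given in electronic energy at B3LYP-D3(BJ)/def2-SVP in the gas phase, unless something else is named, and a barrier is counted from the minimum at the reactant end of the path.

The barriers come as one set: with the saddle point and the minima on both sides kept as optimised at B3LYP-D3(BJ)/def2-SVP, the barrier in electronic energy above the minimum at the reactant end of the path in the gas phase comes to 58.3 kcal/mol at B3LYP-D3(BJ)/def2-SVP, 58.3 kcal/mol at B3LYP/def2-SVP, 59.9 kcal/mol at M06-2X/def2-TZVP and 58.4 kcal/mol at ωB97M-V/def2-TZVP.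

Next, the reaction energies, in the same order of levels. The ring closure has a 13.0 kcal/mol reaction energy in electronic energy between the minima at the two ends of the path at B3LYP-D3(BJ)/def2-SVP in the gas phase. The second level in the row yields a 12.3 kcal/mol reaction energy in electronic energy between the minima at the two ends of the path at B3LYP/def2-SVP//B3LYP-D3(BJ)/def2-SVP in the gas phase. Then comes a 9.3 kcal/mol reaction energy in electronic energy between the minima at the two ends of the path at M06-2X/def2-TZVP//B3LYP-D3(BJ)/def2-SVP in the gas phase. The row ends with a 7.0 kcal/mol reaction energy in electronic energy between the minima at the two ends of the path at ωB97M-V/def2-TZVP//B3LYP-D3(BJ)/def2-SVP in the gas phase.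

Now I take the shifts of the barrier, one level at a time. To begin, in electronic energy in the gas phase, the change from B3LYP-D3(BJ)/def2-SVP to B3LYP/def2-SVP//B3LYP-D3(BJ)/def2-SVP moves the barrier, counted from the minimum at the reactant end of the path, by 0.0 kcal/mol, which counts as about the same. Then, in electronic energy in the gas phase, the change from B3LYP-D3(BJ)/def2-SVP to M06-2X/def2-TZVP//B3LYP-D3(BJ)/def2-SVP raises the barrier, counted from the minimum at the reactant end of the path, by 1.6 kcal/mol. Finally, in electronic energy in the gas phase, the change from B3LYP-D3(BJ)/def2-SVP to ωB97M-V/def2-TZVP//B3LYP-D3(BJ)/def2-SVP moves the barrier, counted from the minimum at the reactant end of the path, by 0.2 kcal/mol, which counts as about the same.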